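I start with what is drawn, and the drawing is all I have so far. The step is `C[N+:9](C)([CH2:3][C:2](N1CCCC1)=[CH2:7])[O-:6]>>C[N:9](C)[O:6][CH2:7][C:2](N1CCCC1)=[CH2:3]`.

I read the left side. N9 carries a formal plus charge, two methyl groups, O6 and the methylene carbon C3. O6 carries the formal minus charge. C3 is joined to C2. C2 holds a double bond to the methylene carbon C7, so C3 and C7 flank C2. C2 also carries a ring nitrogen. That ring has five atoms, four of them carbon. It looks the same on both sides of the arrow.

Now the right side. Both formal charges are gone. O6 now stands between N9 and C7. The two methyl groups stay on N9. C3 has become the methylene end of the double bond, and C2 keeps the ring nitrogen.

The step drawn here, read from left to right, is a [2,3]-Meisenheimer rearrangement of an allylic amine oxide.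

I settle one term before I list the changes. By bond order is meant the Wiberg bond order in the IAO basis, by charge the IAO charge.

Now the list, bond by bond. C7-O6 forms. C3-N9 breaks. C2-C3 rises to a double bond. C7-C2 drops to a single bond. I commit to following C7-O6 and C3-N9 from here on, the two drawn bonds that form and break.

Energies come next, and I fix their meaning once. What follows is electronic energy at B3LYP-D3(BJ)/def2-SVP in the gas phase, with each barrier counted from the minimum at the reactant end of the path, wherever nothing else is named.

How long are C7-O6 and C3-N9 at the middle of the stretch? Once 50% of the stretch of the path in which the bonds change lies behind, the electronic energy at B3LYP-D3(BJ)/def2-SVP in the gas phase has come to 12.3 kcal/mol above the minimum at the reactant end of the path; C7-O6 measures 2.26 Å (bond order 0.27), C3-N9 measures 2.23 Å (0.30).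

Where does the transition state lie? 52% of the stretch of the path in which the bonds change lies before the transition state. The climb to that point comes out as a barrier that comes to 12.4 kcal/mol in electronic energy above the minimum at the reactant end of the path at B3LYP-D3(BJ)/def2-SVP in the gas phase. Beside it stands a barrier that comes to 24.9 kcal/mol in electronic energy above the minimum at the reactant end of the path at ωB97M-V/def2-TZVP//B3LYP-D3(BJ)/def2-SVP in the gas phase. The path has a single stage.

Is this transition state early, central or late? Early or late is judged here by the bond orders: on average the two forming and breaking bonds have come 48% of their way at the transition state (early under 40%, late over 60%), which makes it central; the place on the way, in per cent of the stretch, is a second measure.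

Which of my two bonds has come further at that point? At the transition state, C7-O6 is less advanced than C3-N9.

Do C7-O6 and C3-N9 change together or one after the other? Along the path C7-O6 lags behind C3-N9. I pin that down bond by bond. C3-N9 reaches half of its change at 35% of the stretch of the path in which the bonds change, and C7-O6 reaches half of its change at 70% of that stretch.

What do C7-O6 and C3-N9 show past the transition state? Once 75% of the stretch of the path in which the bonds change lies behind, the electronic energy at B3LYP-D3(BJ)/def2-SVP in the gas phase has come to 9.3 kcal/mol above the minimum at the reactant end of the path; C7-O6 measures 1.90 Å (bond order 0.56), C3-N9 measures 2.49 Å (0.12).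

From the point at 75% of that stretch the energy has 29.9 kcal/mol yet to fall to the minimum at the product end of the path.

My last number is a reaction energy of -20.6 kcal/mol in electronic energy between the minima at the two ends of the path at B3LYP-D3(BJ)/def2-SVP in the gas phase.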